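How does this lactone lose carbon dioxide, and how much does the barrier of that step depend on the kind of calculation behind it?

Let us start with the drawing, and with the groups that sit on and next to the atoms that react: `C/C(c1ccccn1)=[C:5]1\[CH2:6][C:4](=O)[O:7]1>>CC(c1ccccn1)=[C:5]=[CH2:6].O=[C:4]=[O:7]`. The step drawn here, read from left to right, is a loss of carbon dioxide from a 4-alkylidene beta-lactone to an allene.

Take the reactant, `C/C(=[C:5]1\[CH2:6][C:4](=O)[O:7]1)c1ccccn1`, one atom at a time. Its four-membered ring runs through C5, C6, C4 and O7 and back to C5. C4 is the carbonyl carbon of the lactone: it carries a doubly bonded oxygen outside the ring, and single bonds to the ring oxygen O7 and to C6. C6 is a methylene group with two hydrogens, lying between C4 and C5. C5 is the alkene carbon of the ring: it has single bonds to O7 and C6, and a double bond out of the ring to an unlabelled carbon. That unlabelled carbon bears a methyl group and a pyridine ring, attached through the ring carbon next to the pyridine nitrogen. Both groups stand one atom away from C5, and neither has a bond that changes in this step.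

Now the bonds. Two single bonds of the four-membered ring break: C6-C4 and O7-C5. The other two ring bonds stay and change their order: C6-C5 rises to a double bond, and C4-O7 rises to a double bond. The ring is gone, and two molecules stand where there was one. In `[CH2:6]=[C:5]=C(C)c1ccccn1`, C5 bears two double bonds, one to C6 and one to the carbon with the methyl group and the pyridine ring, and C6 is a methylene end. In `O=[C:4]=[O:7]`, C4 bears two double bonds to oxygen, one of them to O7.

Both barriers are electronic energies in the gas phase, counted from the reactant at its lowest located minimum, on geometries from B3LYP-D3(BJ)/def2-SVP. 52.9 kcal/mol at M06-2X/def2-TZVP, 52.1 kcal/mol at ωB97M-V/def2-TZVP: this step's barrier moves by -0.8 kcal/mol between the two. For that change the class's median is -1.1 kcal/mol over 39 steps computed alike; eight of ten lie between -1.4 kcal/mol and -0.8 kcal/mol; this step lies at the upper edge of that span. Add the class's median to a barrier at M06-2X/def2-TZVP: in eight of ten or more of these steps the sum lay within 0.3 kcal/mol of the barrier at ωB97M-V/def2-TZVP; on a next step of the class allow for as much. On this step itself 52.9 kcal/mol with the median added gives 51.8 kcal/mol, 0.3 kcal/mol from the 52.1 kcal/mol at ωB97M-V/def2-TZVP: within that allowance; without the median added the miss is 0.8 kcal/mol; this step is itself among the 39 steps counted.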